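How high is the barrier of the step `c1(-c2nc(-c3ccc(Cl)cc3)[nH]n2)cc(Cl)cc([c:5]1[O-:3])Cl.C[CH2:6][Br:2]>>Clc1ccc(-c2[nH]nc(n2)-c2cc(cc(Cl)[c:5]2[O:3][CH2:6]C)Cl)cc1.[Br-:2]`, and how long are O3-C6 and C6-Br2 at its transition state?

The forecaster reasoned that O3 would be a poor nucleophile for an anion. It reasoned that the charge on O3 would be spread into the ring and drained by the two ring chlorines and the triazole ring. The forecaster argued that this oxygen would lose much of that stabilisation on bonding to C6. Bromide should be a good leaving group, but the forecaster judged that the weak nucleophile would make the barrier higher than for plain phenoxide. Contacts between the ethyl hydrogens and the anion should add to the climb.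

For the geometry, the forecaster reasoned that a weak nucleophile and a good leaving group would give a somewhat late transition state. It expected only a mildly favourable reaction. It expected C6-Br2 to be stretched clearly past its normal length at the transition state. The forecaster expected O3-C6 to stand clearly beyond its length in the product ether.

The drawing shows a halide displacement at carbon by an aryloxide. In the drawn reactants O3 is bonded to C5 and bears the formal negative charge, while C6-Br2 joins the ethyl group to bromine. In the products O3-C6 forms, C6-Br2 breaks and bromide stands alone as the anion.

The origin of coordinates and energies is OrbMol v2, a neural network potential. For the energy, barriers count from the two partners' complex, in gas-phase electronic energy, except where stated. The calculation finds a barrier of 14.9 kcal/mol. The blind guess of 19.0 kcal/mol for the barrier proved 4.1 kcal/mol too high. The path started from a single starting conformer.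

Next comes the carbon-bromine bond, with C6-Br2 of length 1.99 Å at the path's reactant end and a C6-Br2 distance of 2.49 Å in the transition state. The guess of 2.40 Å for C6-Br2 proved 0.09 Å too short.

Wiberg bond orders and charges stem from GFN2-xTB. The optimised saddle point carries C6-Br2 with a bond order of 0.53 at the transition state, beside O3-C6 with a bond order of 0.26 and O3-C5 with a bond order of 1.38. These bond orders put the transition state earlier than the somewhat late one that was forecast.

The oxygen-carbon bond remains, with O3-C6 measuring 1.47 Å at the product end and an O3-C6 distance of 2.07 Å in the transition state. The forecast of 2.00 Å for O3-C6 was 0.07 Å too short. The potential mimics ωB97M-V/def2-TZVPD.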